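We start with the groups on the board, in `COc1ccc(/[CH:7]=[S+:4]/[O-:3])cc1.C[C:8]#[C:6]Br>>COc1ccc([C@@H:7]2[S:4][O:3][C:8](C)=[C:6]2Br)cc1`. On one side C7 carries a hydrogen and a methoxyphenyl ring, and it is double-bonded to S4, which bears the formal plus charge and holds O3 with the formal minus charge. On the other side the alkyne has a methyl group on C8 and a bromine on C6. Reading across, C7-C6 and O3-C8 form, C7-S4 drops to a single bond, and C7, S4, O3, C8 and C6 close a five-membered ring. The step drawn here, read from left to right, is a 1,3-dipolar cycloaddition of a sulfine (a thiocarbonyl oxide) to an alkyne.

How high should this climb be? The forecaster reasoned that alkynes were somewhat poorer dipolarophiles than alkenes because of their stiffer linear geometry. It judged this bromine-and-methyl alkyne to be only mildly activated, and it expected an ordinary barrier for a concerted addition.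

How far down should the step lead? The forecaster expected a clearly downhill reaction, with two sigma bonds replacing one pi bond of the triple bond and the weak pi part of the carbon-sulfur double bond. It expected relief of the charge separation in the sulfine as well. The forecaster thought that the weak sulfur-oxygen bond of the ring and the lost aryl conjugation would work against this, so the release should stay moderate.

Now we turn to the calculation. What follows is electronic energy at ωB97M-V/def2-TZVP on geometries from B3LYP-D3(BJ)/def2-SVP in the gas phase wherever nothing else is named, with each barrier counted from the separated molecules. We begin with a 17.7 kcal/mol barrier in electronic energy above the separated molecules at ωB97M-V/def2-TZVP//B3LYP-D3(BJ)/def2-SVP in the gas phase. As for the climb itself, the blind forecast of 21.0 kcal/mol for the barrier in electronic energy above the separated molecules at ωB97M-V/def2-TZVP//B3LYP-D3(BJ)/def2-SVP in the gas phase was 3.3 kcal/mol too high.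

Next we go through the kinds of energy. Zero-point energy is the vibrational energy that a molecule keeps in its lowest vibrational state. That term brings us to an 18.7 kcal/mol barrier in electronic energy with zero-point energy above the separated molecules at ωB97M-V/def2-TZVP//B3LYP-D3(BJ)/def2-SVP in the gas phase. Enthalpy comes next, with an 18.2 kcal/mol barrier in enthalpy above the separated molecules at ωB97M-V/def2-TZVP//B3LYP-D3(BJ)/def2-SVP in the gas phase. In free energy we reach a 30.9 kcal/mol barrier in free energy (harmonic, 1 atm) above the separated molecules at ωB97M-V/def2-TZVP//B3LYP-D3(BJ)/def2-SVP in the gas phase. Going from electronic energy to free energy (harmonic, 1 atm) at B3LYP-D3(BJ)/def2-SVP in the gas phase raises the barrier, counted from the separated molecules, by 13.2 kcal/mol. The treatment of the low modes gives a 31.7 kcal/mol barrier in free energy (low modes after Grimme, 1 atm) above the separated molecules at ωB97M-V/def2-TZVP//B3LYP-D3(BJ)/def2-SVP in the gas phase. Changing the standard state gives a 29.0 kcal/mol barrier in free energy (harmonic, 1 M) above the separated molecules at ωB97M-V/def2-TZVP//B3LYP-D3(BJ)/def2-SVP in the gas phase. With both in place we have a 29.8 kcal/mol barrier in free energy (low modes after Grimme, 1 M) above the separated molecules at ωB97M-V/def2-TZVP//B3LYP-D3(BJ)/def2-SVP in the gas phase.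

Now we move the zero to the complex of the two partners, the minimum at the reactant end of the path. From there we read a 23.3 kcal/mol barrier in electronic energy above the complex of the two partners at ωB97M-V/def2-TZVP//B3LYP-D3(BJ)/def2-SVP in the gas phase. The same zero gives a 26.2 kcal/mol barrier in free energy (harmonic, 1 atm) above the complex of the two partners at ωB97M-V/def2-TZVP//B3LYP-D3(BJ)/def2-SVP in the gas phase.

Now the far end of the path. The calculation arrives at a reaction energy of -51.7 kcal/mol in electronic energy between the minima at the two ends of the path at ωB97M-V/def2-TZVP//B3LYP-D3(BJ)/def2-SVP in the gas phase. We then write a reaction energy of -57.5 kcal/mol in electronic energy between the separate, relaxed molecules of the two sides at ωB97M-V/def2-TZVP//B3LYP-D3(BJ)/def2-SVP in the gas phase. We also note a reaction energy of -57.0 kcal/mol in electronic energy between the minima at the two ends of the path at B3LYP-D3(BJ)/def2-SVP in the gas phase. The blind forecast of -36.0 kcal/mol for the reaction energy in electronic energy between the separate, relaxed molecules of the two sides at ωB97M-V/def2-TZVP//B3LYP-D3(BJ)/def2-SVP in the gas phase was 21.5 kcal/mol too high.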